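`C/[C:1](C1CC1)=[S+:3]\[O-:4].N#C[C:6]#[C:8]C#N>>C[C@:1]1(C2CC2)[S:3][O:4][C:8](C#N)=[C:6]1C#N`

`C/[C:1](c1c(F)c(F)c(F)c(F)c1F)=[S+:3]\[O-:4].N#C[C:6]#[C:8]C#N>>C[C@@:1]1(c2c(F)c(F)c(F)c(F)c2F)[S:3][O:4][C:8](C#N)=[C:6]1C#N`

The two reactions drawn here belong to one class: read from left to right, each is a 1,3-dipolar cycloaddition of a sulfine (a thiocarbonyl oxide) to an alkyne.

Both reactions share the same alkyne and the same reacting core of the sulfine. The alkyne has a C6-C8 triple bond, with one cyano group on C6 and one on C8. In the sulfine, C1 is doubly bonded to S3; S3 carries a formal positive charge and is singly bonded to O4, which carries a formal negative charge. A methyl group sits on C1 in both sulfines. In each reaction two bonds form, C1-C6 and O4-C8, and no bond is drawn as breaking outright. The C1-S3 double bond drops to a single bond, and the C6-C8 triple bond drops to a double bond. The one group that is changed is the other substituent on C1. The cyclopropyl member has a three-membered carbon ring there, attached through one of its carbons. The pentafluorophenyl member has a benzene ring there, with fluorine on each of its five remaining carbons. In both members this group stands directly on C1, an atom that gains a bond. Each product is a five-membered ring made up of C1, S3, O4, C8 and C6. In that ring, C6 and C8 are joined by a double bond and each keeps its cyano group, while C1 bears the methyl group and the changed group.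

Every barrier below is an electronic energy at B3LYP-D3(BJ)/def2-SVP; both members' barriers are counted from the separated molecules; at 1.0 kcal/mol or less a gap counts as too close to call; the energies in both media rest on the geometries optimised in the gas phase. The cyclopropyl member comes to a barrier of 6.1 kcal/mol in the gas phase, the pentafluorophenyl member to one of 8.8 kcal/mol; the gap is 2.7 kcal/mol, and the lower barrier is the cyclopropyl member's. In a conductor-like polarizable continuum model of acetonitrile the calculation gives 5.0 kcal/mol for the cyclopropyl member and 9.0 kcal/mol for the pentafluorophenyl member; the cyclopropyl member's is the lower by 4.0 kcal/mol. Between the gas phase and the conductor-like model of acetonitrile the two barriers move by -1.1 kcal/mol (the cyclopropyl member) and +0.2 kcal/mol (the pentafluorophenyl member); the pentafluorophenyl member's barrier less the cyclopropyl member's makes a gap of +2.7 kcal/mol before the change and of +4.0 kcal/mol after, a move of 1.3 kcal/mol. Taking the counted pairs of the class together, 562 pairs of 457 reactions, a single barrier moves by a median of 3.0 kcal/mol, the gap of a pair by a median of 0.4 kcal/mol, signs left aside; eight of ten gaps keep within 1.0 kcal/mol; where the gap is called in the gas phase, in 276 pairs, the order holds in the conductor-like model of acetonitrile in 221, turns in 1 and is too close to call in 54; this pair is one of those counted. Turning to a further pair of the class, the estimate of the gap in the conductor-like model of acetonitrile is the gap in the gas phase, to within 1.0 kcal/mol in eight cases of ten; a single barrier is another matter: its median move, 3.0 kcal/mol, is at least twice the gap's, 0.4 kcal/mol; none of these numbers says how accurate the continuum model is. Worked on this pair: a move of 1.3 kcal/mol, beyond the 1.0 kcal/mol that eight of ten keep; the order of the two holds, with the cyclopropyl member the lower in the gas phase as in the conductor-like model of acetonitrile.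

How often such an estimate holds was counted on some computed cases of the class; for further cases it may hold less often.

Oxidised sulfur needs a larger basis than def2-SVP. Outside that comparison, on the same geometries, the more reliable ωB97M-V/def2-TZVP gives gas-phase barriers of 15.0 kcal/mol for the cyclopropyl member and 18.1 kcal/mol for the pentafluorophenyl member.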